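`CO[C:8]1=[C:5](Cl)[CH2:3][O:2][C:7](=O)[CH2:6]1>>CO[C:8]([C:5](Cl)=[CH2:3])=[CH2:6].O=[C:7]=[O:2]`

`O=[C:7]1[CH2:6][C:8](c2ccccc2)=[C:5](Cl)[CH2:3][O:2]1>>O=[C:7]=[O:2].Cl[C:5]([C:8](c1ccccc1)=[CH2:6])=[CH2:3]`

One class holds both reactions shown: taken from left to right as drawn, either one is a retro-hetero-Diels-Alder loss of carbon dioxide from a 3,6-dihydro-2-pyranone to a diene.

The single change between the two structures: the group on C8, a methoxy group in the methoxy member and a phenyl group in the phenyl member. On the left-hand side of each member stands one molecule with a six-membered ring. Its ring atoms are O2, C3, C5, C8, C6 and C7, in that order; C5 bears the chlorine, C7 the carbonyl oxygen, and C8 and C5 share the ring double bond. On the right-hand side stand two molecules: carbon dioxide, made of C7, O2 and the carbonyl oxygen, and an open-chain diene with C3 and C6 as its methylene ends. Two bonds break, C6-C7 and C3-O2, and the ring is gone. C8-C5 drops to a single bond. C6-C8 rises to a double bond, C5-C3 rises to a double bond, and O2-C7 rises to a double bond. The group stands on C8 on both sides, an atom whose own bonds change. C8 is bonded to C6, an atom of C6-C7, and stands two bonds from C3, an atom of C3-O2. On the right-hand side C8 is an inner carbon of the diene.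

Either member's reaction energy is a difference between the separate, relaxed molecules of the two sides: right-hand side less left-hand side; the four reaction energies are electronic energies, computed for the gas phase; which member has the lower, that is the more negative, reaction energy is said only for differences above 1.0 kcal/mol; at neither level is a structure relaxed again: reactants and products stand as optimised at B3LYP-D3(BJ)/def2-SVP.

For the reaction energy at B3LYP-D3(BJ)/def2-SVP the calculation returns -1.4 kcal/mol for the methoxy member and 3.2 kcal/mol for the phenyl member; the two differ by 4.6 kcal/mol, with the methoxy member the lower.

At ωB97M-V/def2-TZVP the reaction energy of the methoxy member is -3.0 kcal/mol and that of the phenyl member 1.4 kcal/mol: a difference of 4.4 kcal/mol, and the methoxy member lies lower.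

Subtracting the methoxy member's reaction energy from the phenyl member's gives the energy of a formal exchange: the phenyl member's reaction forwards, the methoxy member's backwards.

The step from B3LYP-D3(BJ)/def2-SVP to ωB97M-V/def2-TZVP changes the reaction energy of the methoxy member by -1.6 kcal/mol and that of the phenyl member by -1.8 kcal/mol; the difference reads +4.6 kcal/mol at B3LYP-D3(BJ)/def2-SVP and +4.4 kcal/mol at ωB97M-V/def2-TZVP and so changes by 0.2 kcal/mol.

The count for this class covers 387 pairs built from 306 reactions: one reaction energy shifts by 1.3 kcal/mol and a pair's difference by 0.4 kcal/mol (median sizes); in eight pairs out of ten the difference changes by 1.2 kcal/mol at most; a lower member can be named at B3LYP-D3(BJ)/def2-SVP in 285 pairs: at ωB97M-V/def2-TZVP the same member is lower in 254, the other in none, and the call is too close in 31; this pair is part of that count.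

For one more pair from the class, take the difference at ωB97M-V/def2-TZVP to be its value at B3LYP-D3(BJ)/def2-SVP: within 1.2 kcal/mol of that value eight times out of ten; the ranking is kept in 254 of 285 ranked pairs; single reaction energies are shifted at least twice as much, 1.3 kcal/mol against 0.4 kcal/mol in the median; the counts compare one setting with the other and give no verdict on either level.

For this pair the rule is off by 0.2 kcal/mol, a miss within the 1.2 kcal/mol that covers eight pairs in ten; and the methoxy member keeps the lower reaction energy from B3LYP-D3(BJ)/def2-SVP to ωB97M-V/def2-TZVP.

How often such an estimate holds was counted on some computed cases of the class; for further cases it may hold less often.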